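Bonds to make and break in `CC(C)(C)[S@@:6](=O)[O:3][CH2:8][C:1]([N+](=O)[O-])=[CH2:2]>>CC(C)(C)[S:6](=O)([CH2:2][C:1]([N+](=O)[O-])=[CH2:8])=[O:3]`: C2-S6 forms and C8-O3 breaks. Reading the two sides, S6 carries the tert-butyl group on both, and O3 starts out joined to S6 and C8 and ends up on S6 alone. The nitro group stays on C1 throughout. C2-C1 drops to a single bond, C1-C8 rises to a double bond, and O3-S6 rises to a double bond. The methylene end that was C2 ends up bound to sulfur, and C8, which held the oxygen, becomes the new methylene end. As drawn, from left to right, this step is a [2,3] rearrangement of an allyl sulfinate to an allyl sulfone.

Note to self: at the saddle point the reacting atoms form a ring of five atoms, namely S6, O3, C8, C1 and C2. The saddle point and the minima on both sides were optimised at B3LYP-D3(BJ)/def2-SVP; each other level below is a single point on those geometries. Open questions: how high does the saddle point stand over the reactant at the level of the optimisation? On which side of the reactant does the product land? How far do these two numbers differ from level to level?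

Unless something else is named, an energy here is an electronic energy at B3LYP-D3(BJ)/def2-SVP in the gas phase and a barrier is counted from the reactant at its lowest located minimum. The climb to the saddle point comes out as a barrier of 28.4 kcal/mol in electronic energy above the reactant at its lowest located minimum at B3LYP-D3(BJ)/def2-SVP in the gas phase. For the step from one end to the other, the calculation has a 1.9 kcal/mol reaction energy in electronic energy between the reactant and the product, each at its lowest located minimum at B3LYP-D3(BJ)/def2-SVP in the gas phase. These two are the reference for everything below.

Now the functionals, starting on the basis set of the optimisation. Keeping that basis set, the next single point brings a barrier of 31.2 kcal/mol in electronic energy above the reactant at its lowest located minimum at B3LYP/def2-SVP//B3LYP-D3(BJ)/def2-SVP in the gas phase. Its counterpart for the two ends is a 5.4 kcal/mol reaction energy in electronic energy between the reactant and the product, each at its lowest located minimum at B3LYP/def2-SVP//B3LYP-D3(BJ)/def2-SVP in the gas phase. In electronic energy in the gas phase, the change from B3LYP-D3(BJ)/def2-SVP to B3LYP/def2-SVP//B3LYP-D3(BJ)/def2-SVP raises the barrier, counted from the reactant at its lowest located minimum, by 2.8 kcal/mol.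

Then the basis set changes, and the functional of the optimisation stays. The saddle point now comes with a barrier of 22.4 kcal/mol in electronic energy above the reactant at its lowest located minimum at B3LYP-D3(BJ)/def2-TZVP//B3LYP-D3(BJ)/def2-SVP in the gas phase. For the two ends, the calculation has a -11.3 kcal/mol reaction energy in electronic energy between the reactant and the product, each at its lowest located minimum at B3LYP-D3(BJ)/def2-TZVP//B3LYP-D3(BJ)/def2-SVP in the gas phase. In electronic energy in the gas phase, the change from B3LYP-D3(BJ)/def2-SVP to B3LYP-D3(BJ)/def2-TZVP//B3LYP-D3(BJ)/def2-SVP lowers the barrier, counted from the reactant at its lowest located minimum, by 6.0 kcal/mol.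

Remaining: another functional on that new basis set. Here the saddle point comes with a barrier of 25.2 kcal/mol in electronic energy above the reactant at its lowest located minimum at ωB97X-D/def2-TZVP//B3LYP-D3(BJ)/def2-SVP in the gas phase. The two ends are set apart by a -13.8 kcal/mol reaction energy in electronic energy between the reactant and the product, each at its lowest located minimum at ωB97X-D/def2-TZVP//B3LYP-D3(BJ)/def2-SVP in the gas phase. In electronic energy in the gas phase, the change from B3LYP-D3(BJ)/def2-SVP to ωB97X-D/def2-TZVP//B3LYP-D3(BJ)/def2-SVP lowers the barrier, counted from the reactant at its lowest located minimum, by 3.2 kcal/mol.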